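The bond to make in `Fc1c(F)c(F)c([C:7](=[CH2:8])[N-:4][N+:9]#[C:3]c2ccccc2)c(F)c1F>>Fc1c(F)c(F)c([C:7]2=[N:4][N:9]=[C:3](c3ccccc3)[CH2:8]2)c(F)c1F` is C3-C8, and no bond has to break outright. C3 is the carbon that carries the phenyl ring, and in the starting material it is triple-bonded to N9. C8 is the methylene end of the double bond to C7, and C7 carries the pentafluorophenyl ring. Two nitrogens link these carbons: N4 bears the formal negative charge, N9 bears the formal positive charge, and a single bond joins them. Closing C3-C8 means redrawing the bonds along this chain. C7-C8 drops to a single bond, N4-C7 rises to a double bond, and C3-N9 goes from triple to double. N4 and N9 stay joined by a single bond as drawn.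

The product `Fc1c(F)c(F)c(C2=NN=C(c3ccccc3)C2)c(F)c1F` holds a five-membered ring with two nitrogens side by side, and it has no formal charges. Both aryl rings come through unchanged as drawn. As drawn, from left to right, this step is a 1,5-electrocyclisation of an N-vinyl nitrile imine.

Anyone planning to make this ring wants to know what the closure costs and where along the way it happens. Unless something else is named, an energy here is an electronic energy at B3LYP-D3(BJ)/def2-SVP in the gas phase, and a barrier is counted from the minimum at the reactant end of the path. Bond orders are Wiberg bond orders in the IAO basis. C3 and C8 are the two atoms to keep an eye on. 3% into the stretch of the path in which the bonds change, the electronic energy at B3LYP-D3(BJ)/def2-SVP in the gas phase stands at 13.5 kcal/mol above the minimum at the reactant end of the path; C3-C8 is 2.68 Å long (bond order 0.12).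

Where does the transition state lie? The transition state comes at 31% of the stretch of the path in which the bonds change. How far apart are C3 and C8 at that top of the path? 31% into the stretch of the path in which the bonds change, the electronic energy at B3LYP-D3(BJ)/def2-SVP in the gas phase stands at 17.7 kcal/mol above the minimum at the reactant end of the path; C3-C8 is 2.39 Å long (bond order 0.32). How high is that top? The climb comes out as a 17.7 kcal/mol barrier in electronic energy above the minimum at the reactant end of the path at B3LYP-D3(BJ)/def2-SVP in the gas phase and as a 14.5 kcal/mol barrier in electronic energy above the minimum at the reactant end of the path at ωB97M-V/def2-TZVP//B3LYP-D3(BJ)/def2-SVP in the gas phase. How far has the bond change come there? Judged by how far the bond change has come at the transition state, 27% (under 40% early, over 60% late), the transition state is early; the per cent of the stretch says where it lies on the way, which is another measure. And where on the way has C3-C8 changed by half? C3-C8 is half changed at 48% of the stretch of the path in which the bonds change. The path has a single stage.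

Now back to C3 and C8 for one more look. 95% into the stretch of the path in which the bonds change, the electronic energy at B3LYP-D3(BJ)/def2-SVP in the gas phase stands at 20.5 kcal/mol below the minimum at the reactant end of the path; C3-C8 is 1.69 Å long (bond order 0.94). At 95% of that stretch the path is not yet at its end: the energy there lies 20.6 kcal/mol above the minimum at the product end of the path. The calculation gives a reaction energy of -41.1 kcal/mol in electronic energy between the minima at the two ends of the path at B3LYP-D3(BJ)/def2-SVP in the gas phase. B3LYP-D3(BJ)/def2-SVP puts this step's reaction energy too high: on the same geometries ωB97M-V/def2-TZVP gives -49.9 kcal/mol.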